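Faced with `N#CC[N:8]=[N+:7]=[N-:2].CC(=O)[C:3]1=[CH:4]C(=O)C=CC1=O>>CC(=O)[C@@:3]12C(=O)C=CC(=O)[C@@H:4]1[N:8](CC#N)[N:7]=[N:2]2`, the forecaster thought of a strongly electron-poor quinone ring meeting an organic azide, whose end nitrogen should go for the ring's double bond.

As drawn, from left to right, this step is a 1,3-dipolar cycloaddition of an azide to an alkene.

Partner A is `N#CC[N:8]=[N+:7]=[N-:2]`, which bears N2, N7 and N8, and partner B is `CC(=O)[C:3]1=[CH:4]C(=O)C=CC1=O`, which bears C3 and C4.

Take the drawing atom by atom. In partner A, a methylene carbon carrying a cyano group hangs on N8, N7 stands in the middle of the chain of three nitrogens, and N2 is the bare end. Partner B is a six-membered ring with two ring carbonyl groups and two carbon-carbon double bonds. C3 and C4 are the ends of one of those double bonds. C3 carries the acetyl group, C4 carries a hydrogen, and each has a ring carbonyl carbon as its other ring neighbour. Two bonds form, N8-C4 and N2-C3. C4-C3 drops to a single bond, and so does N8-N7. The drawn product has a five-membered ring with three nitrogens fused to the six-membered ring. In that product C3 has four neighbours and no hydrogen: N2, C4, the acetyl carbon and a ring carbonyl carbon.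

The forecaster mistakenly reasoned that the carbonyl groups around C3 should make it the most electrophilic carbon and the natural target for N2, when in fact they make the far carbon, C4, the most electrophilic. The forecaster thought that this supposed electronic match should pull N2-C3 in tighter. It reasoned that the heavily loaded C3 should resist the approach of N2, and that the two forming bonds should stay fairly close in length. The forecaster expected N2-C3 to be the shorter of the two at the transition state and N8-C4 the longer. The forecaster reasoned that three carbonyl groups should make the alkene very ready to react. It thought that the cyano group should make the azide a somewhat weaker nucleophile. The forecaster judged the height of the climb from these two points. The forecaster concluded that the transition state should be central.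

Now to the optimised structures. Along the computed route, the path has a single stage. The saddle point on that route has N8-C4 at 2.00 Å at the transition state. The forecast of 2.20 Å for N8-C4 was 0.20 Å too long. At the carbon bearing the acetyl group, the optimised structure shows N2-C3 at 2.25 Å. The forecast of 2.05 Å for N2-C3 was 0.20 Å too short. For scale, the finished ring has N8-C4 at 1.47 Å at the product end of the path and N2-C3 at 1.51 Å.

The next question needs a definition: by bond order is meant the Wiberg bond order in the IAO basis, by charge the IAO charge, at B3LYP-D3(BJ)/def2-SVP. How far have the two new bonds come at the saddle point? The calculation assigns N8-C4 with a bond order of 0.41 at the transition state and N2-C3 with a bond order of 0.29. The three bonds already present in the partners stand at N8-N7 with a bond order of 1.39, C4-C3 with a bond order of 1.37 and N7-N2 with a bond order of 2.15. N8-C4 has covered 42% of the way to its product bond order, and N2-C3 has covered 30% of the way to its product bond order. The two forming bonds have made 36% of their change in bond order on average. The blind forecast that the transition state would be central does not hold: the saddle point is early.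

Energies come next. What follows is electronic energy with zero-point energy at ωB97M-V/def2-TZVP on geometries from B3LYP-D3(BJ)/def2-SVP in the gas phase, with each barrier counted from the separated molecules, wherever nothing else is named. Partner A offers the HOMO of partner A at -7.9 eV at B3LYP-D3(BJ)/def2-SVP and the LUMO of partner A at -1.6 eV at B3LYP-D3(BJ)/def2-SVP. Partner B offers the HOMO of partner B at -7.4 eV at B3LYP-D3(BJ)/def2-SVP and the LUMO of partner B at -4.1 eV at B3LYP-D3(BJ)/def2-SVP. The gap from the HOMO of partner A to the LUMO of partner B at B3LYP-D3(BJ)/def2-SVP, 3.8 eV, is smaller than the gap from the HOMO of partner B to the LUMO of partner A at B3LYP-D3(BJ)/def2-SVP, 5.8 eV. Charge has moved between the molecules as well. Partner A has given up 0.09 e of charge at the transition state, and partner B has taken up 0.09 e of charge at the transition state.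

Between the two ends of the step lies a -24.4 kcal/mol reaction energy at ωB97M-V/def2-TZVP//B3LYP-D3(BJ)/def2-SVP in the gas phase, in electronic energy with zero-point energy, between the separate, relaxed molecules of the two sides. Getting each molecule into shape has its price. The electronic distortion energy of partner B at B3LYP-D3(BJ)/def2-SVP in the gas phase, 7.4 kcal/mol, is smaller than that of partner A, 19.9 kcal/mol. Against that price stands an electronic interaction energy of -23.4 kcal/mol between the two distorted partners at the transition state at B3LYP-D3(BJ)/def2-SVP in the gas phase. The 19.9 kcal/mol of electronic energy to distort partner A, the 7.4 kcal/mol of electronic energy to distort partner B and the electronic interaction energy of -23.4 kcal/mol between them add up to the barrier of 3.9 kcal/mol in electronic energy above the separated molecules at B3LYP-D3(BJ)/def2-SVP in the gas phase.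

The height of the step comes out as a 10.8 kcal/mol barrier at ωB97M-V/def2-TZVP//B3LYP-D3(BJ)/def2-SVP in the gas phase, in electronic energy with zero-point energy, above the separated molecules. The blind forecast of 17.0 kcal/mol for the barrier in electronic energy with zero-point energy above the separated molecules at ωB97M-V/def2-TZVP//B3LYP-D3(BJ)/def2-SVP in the gas phase was 6.2 kcal/mol too high.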